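On the board you have today's step: `c1(OC)c2ncn(c2ncn1)[C@@H]1O[C@H](CO)[C@H]([C@@H:8]1OC(=O)c1ccccc1)OC(=O)c1ccccc1.C1(=O)[N:4](C(c2ccccc21)=O)[O:5]>>[C:8]1([C@@H](O[C@H](CO)[C@H]1OC(=O)c1ccccc1)n1c2ncnc(OC)c2nc1)OC(c1ccccc1)=O.c1cccc2C([N:4]([OH:5])C(c21)=O)=O`. What did the forecaster make of these structures? The forecaster reasoned that the electrophilic oxygen radical of the phthalimide oxyl would remove H8 from C8 and leave a carbon-centred radical there. The forecaster was given the structures, the changing bonds, the method and what was asked, but no number.

What about the radical forming at C8? The forecaster judged that the benzoyloxy group on C8 would offer only modest stabilisation because its oxygen lone pair should be tied up with the ester carbonyl. The forecaster argued that this group and the neighbouring ring carbons would withdraw electron density. It reasoned that the bond C8-H8 would then be polarity-mismatched with an electrophilic oxyl, so the transition state should gain little polar stabilisation.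

And the energy? The forecaster thought the new oxygen-hydrogen bond of the hydroxy imide would be weaker than this secondary carbon-hydrogen bond, so the step should be uphill. It expected the free energy to add to the electronic barrier because the partners should lose soft modes as they tighten into a rigid transition state.

What should you picture at the top? The forecaster expected a somewhat late transition state since the step should be uphill. It expected C8-H8 to be well stretched and the forming H8-O5 bond to be shorter than that. It reasoned that product-like character and the generally shorter bonds to oxygen would give that picture.

Now you can turn to the calculation. As drawn, the step is a hydrogen atom transfer to the phthalimide N-oxyl radical. Behind the structures and energies stands OrbMol v2, which is a neural network potential. The potential was trained to match ωB97M-V with def2-TZVPD. A small network taught on related steps at the potential's target DFT level corrected the electronic energies. For the energies, gas-phase free energy (Grimme's treatment of low modes, 298 K, 1 atm) is meant, counted from the partners' complex.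

So how high is it? The climb comes out as a 26.9 kcal/mol barrier, and the blind forecast of 20.0 kcal/mol for the barrier lies 6.9 kcal/mol under the calculated value. What about the energy of the reaction itself? The calculation finds an 18.0 kcal/mol reaction energy, from start to end of the path, with the products still together as one complex. Just one starting arrangement and conformer of the partners was followed.

Now you can look at the bonds. What happens to the radical's own N4-O5 bond? The optimised structures have N4-O5 of length 1.25 Å in the path's first minimum, an N4-O5 distance of 1.32 Å at the saddle point and an N4-O5 distance of 1.36 Å at the path's end.

Where does the hydrogen stand on the carbon side? There you find C8-H8 at 1.09 Å at the reactant end and a C8-H8 distance of 1.39 Å at the saddle point. The guess of 1.33 Å for C8-H8 is 0.06 Å shorter than the calculated value.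

And on the oxygen side? The computed geometries show an H8-O5 distance of 0.98 Å at the product end and an H8-O5 distance of 1.16 Å in the transition state. The guess of 1.21 Å for H8-O5 is 0.05 Å longer than the calculated value. A hydrogen bond that is not drawn joins the former H8 to a carbonyl oxygen (three bonds from C8) at the end. The thermal terms stem from the uncorrected potential.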